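Looking at `COC(=O)C[C@:4]12O[C@H:6]([CH:2]=[CH:7]1)[C:3](C(F)(F)F)=[C:5]2C(F)(F)F>>COC(=O)C[c:4]1o[cH:6][c:3](C(F)(F)F)[c:5]1C(F)(F)F.[CH:7]#[CH:2]`, which bonds have to change, and how far does the barrier of this step move between two kinds of calculation?

Start with what has to be broken: the two bonds C4-C7 and C6-C2. No new bond has to be made between atoms that stand apart in the reactant; what has to be made is extra bond order between atoms already joined, at C4-C5, C3-C6 and C2-C7. The step drawn here, read from left to right, is a retro-Diels-Alder loss of an alkyne from a 7-oxanorbornadiene to a furan.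

Take the reactant `COC(=O)C[C@@:4]12[CH:7]=[CH:2][C@@H:6](O1)[C:3](C(F)(F)F)=[C:5]2C(F)(F)F` as drawn. It is a bicycle with two bridgehead carbons, C4 and C6. The ring oxygen joins them as a one-atom bridge. Each of the other two bridges has two carbons: C7 and C2 are linked by a double bond, and so are C5 and C3. C4 bears a methylene group that leads on to the methyl ester group, and C6 bears a hydrogen. C5 and C3 each carry a trifluoromethyl group, while C2 and C7 each carry a hydrogen. Around the edge of the bicycle runs a six-membered ring of C4, C7, C2, C6, C3 and C5, and the oxygen bridge spans it.

When C4-C7 and C6-C2 break, the bridge of C7 and C2 leaves as the alkyne `[CH:7]#[CH:2]`, and C2-C7 rises to a triple bond. What stays behind is the furan `COC(=O)C[c:4]1o[cH:6][c:3](C(F)(F)F)[c:5]1C(F)(F)F`, a five-membered ring of the oxygen, C4, C5, C3 and C6. In it C4-C5 and C3-C6 rise to double bonds and C5-C3 drops to a single bond. C4 still bears the methylene ester group, C6 its hydrogen, and C3 and C5 their trifluoromethyl groups.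

The geometries come from B3LYP-D3(BJ)/def2-SVP; the barriers, electronic energies in the gas phase, count from the reactant at its lowest located minimum. The barrier of this step: 37.3 kcal/mol at M06-2X/def2-TZVP; 40.9 kcal/mol at ωB97M-V/def2-TZVP; the move, +3.6 kcal/mol. The 153 steps of its class computed alike show +3.8 kcal/mol in the median for that change, eight of ten between +3.4 kcal/mol and +4.3 kcal/mol: this step lies inside that span. The barrier at M06-2X/def2-TZVP with the class's median added came within 0.5 kcal/mol of the barrier at ωB97M-V/def2-TZVP in eight of ten or more of these steps: allow for as much on a next step of the class. For this step the sum is 41.1 kcal/mol and the barrier at ωB97M-V/def2-TZVP 40.9 kcal/mol: 0.2 kcal/mol apart, within the allowance.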